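`[OH+]=C([CH:5]=[CH2:7])[C:1](Cl)=[CH2:6]`

Note to self on this ring closure, so I can rebuild it from the drawing later. Start at the carbonyl carbon, which carries an oxygen with one hydrogen on it; that oxygen holds the formal positive charge, and the group is a protonated ketone. Two arms hang on the carbonyl carbon. One is a plain vinyl group: C5 is attached to the carbonyl carbon and bears one hydrogen, and C7 is its methylene end. The other arm starts at C1, which bears the chlorine and is doubly bonded to the methylene end C6. The chlorine is the one substituent on either arm. Walk along the chain from one end and you meet C6, C1, the carbonyl carbon, C5 and C7: five carbons in a row, with a double bond on each side of the carbonyl group.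

The reaction as drawn: `[OH+]=C([CH:5]=[CH2:7])[C:1](Cl)=[CH2:6]>>OC1=[C:1](Cl)[CH2:6][CH2:7][CH+:5]1`.

Now read across the arrow. The two methylene ends C6 and C7 are joined in the product, and counting round it gives a ring of five carbons: the carbon with the oxygen, C1, C6, C7 and C5. One bond forms, C7-C6. C7-C5 drops to a single bond, and C1-C6 drops to a single bond. The oxygen on the right is a neutral hydroxyl group, and its carbon is now doubly bonded to C1, which still holds the chlorine. The formal positive charge stands on C5 in the product, right beside the carbon with the hydroxyl group. C6 and C7 are both ring methylene groups there. The remaining question is how high the barrier to this closure is.

Energies are electronic, at B3LYP-D3(BJ)/def2-SVP; the barrier is counted from the minimum at the reactant end of the path; each number in a solvent rests on single points at the gas-phase geometries and is set against the gas phase; 0.5 kcal/mol or less counts as about the same. The calculation gives this ring closure a barrier of 13.4 kcal/mol in the gas phase. With the conductor-like model, acetonitrile raises the barrier by 0.7 kcal/mol; toluene raises it by 0.4 kcal/mol: the second counts as about the same as in the gas phase. With SMD, acetonitrile lowers the barrier by 0.3 kcal/mol; toluene lowers it by 0.5 kcal/mol: both count as about the same as in the gas phase. Between the conductor-like model and SMD the barrier differs most for acetonitrile: by 1.0 kcal/mol, SMD's being the lower. The charges are IAO charges. The labelled atoms are C1, the carbon with the chlorine; C5, the vinyl carbon beside the carbonyl carbon; and the methylene ends C6 and C7; at them C7-C6 forms, while C7-C5 and C1-C6 each drop to a single bond. Signs aside, the labelled atoms bear about as much charge at the transition state as at the reactant end of the path. Take 100 steps computed alike whose labelled atoms bear about as much charge, signs aside, at the transition state: acetonitrile in the conductor-like model lowers the barrier in 54 of them, leaves it about the same in 33 and raises it in 13; this step is among the 13 with the higher barrier; in SMD acetonitrile leaves this step's barrier about the same.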